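`C/[N:5]=[CH:9]/[C:8](C1CCC1)=[CH:2]\[O:3][C:6](C)=O`

N5-C6 forms and O3-C6 breaks in this step: `C/[N:5]=[CH:9]/[C:8](C1CCC1)=[CH:2]\[O:3][C:6](C)=O>>C[N:5](/[CH:9]=[C:8](/C1CCC1)[CH:2]=[O:3])[C:6](C)=O`. The step drawn here, read from left to right, is a 1,5-shift of an acyl group from oxygen to nitrogen. Notes on the left side: the reactant is an imine and an enol acetate in one molecule, its chain running N5, C9, C8, C2, O3, C6, with double bonds at N5-C9 and C8-C2. N5 carries a methyl group. C6 is the carbonyl carbon of the acetyl group, with a methyl group and a carbonyl oxygen of its own, and on this side it is an ester carbon bonded to O3. C8 carries a cyclobutyl ring, a four-membered ring of carbons, and C9 and C2 carry one hydrogen each. On the right, the product is again a single molecule, an enamide that also holds an aldehyde. N5 is an amide nitrogen there, with C6 as its carbonyl carbon. O3, an ester oxygen on the left, is the aldehyde oxygen on the right, as C2-O3 rises to a double bond. N5-C9 drops to a single bond, C9-C8 rises to a double bond, and C8-C2 drops to a single bond. Neither side has a formal charge. Energies, geometries and harmonic frequencies alike come from B3LYP-D3(BJ)/def2-SVP, gas phase; both reaction energies are differences between the reactant and the product, each at its lowest located minimum, product side less reactant side; in this class one molecule becomes another; free energies are for ideal gases at 298.15 K, each species at 1 atm. In electronic energy the reaction energy is -4.9 kcal/mol, in free energy -3.6 kcal/mol: this step's correction comes to +1.3 kcal/mol. The number of molecules stays the same, so translation and nearly all rotation carry over: the entropy term alone comes to +0.8 kcal/mol; beside the entropy term stands +0.5 kcal/mol of zero-point energy and thermal enthalpy. Over all 14,077 computed steps in which one molecule becomes another, whatever their class, none larger than 26 non-hydrogen atoms, the median of the corrections is 0.0 kcal/mol and four in five fall between -1.7 kcal/mol and +2.8 kcal/mol; so a step of no known class is estimated by its electronic reaction energy unchanged, with 2.8 kcal/mol as the margin. Counting this class alone, 156 steps give a median correction of +1.4 kcal/mol, four in five between +0.5 kcal/mol and +2.4 kcal/mol; the step told here stands inside that range. The finer rule puts the reaction energy in free energy of a further step of the class at its electronic reaction energy plus 1.4 kcal/mol, margin 1.0 kcal/mol, as far as that range reaches from the median; it is the correction's spread that the margin measures: how accurate the reaction energy is at this level is another matter. This step by the coarser rule: -4.9 kcal/mol unchanged, against -3.6 kcal/mol from the calculation, a gap of 1.3 kcal/mol, inside that rule's margin of 2.8 kcal/mol. With the class's median instead, -4.9 kcal/mol plus 1.4 kcal/mol makes -3.5 kcal/mol, 0.1 kcal/mol away from the computed -3.6 kcal/mol, inside the class's margin of 1.0 kcal/mol; of the two the class's rule lands nearer.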